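The forecaster had the drawn structures of both reactants and of the product, the list of bonds that change, the level of theory and the medium. It was asked for a barrier, for the lengths of the forming bonds and for the look of the transition state. It had no number of the calculation: no energy, no distance, no orbital.

As drawn, from left to right, this step is an addition of a singlet carbene to an alkyne (a cyclopropene forms).

Partner A is `[Cl:3][C:6][Cl:7]`, which bears Cl3, C6 and Cl7, and partner B is `C[C:9]#[C:4]C(=O)OC`, which bears C4 and C9. On partner A, C6 carries both chlorines, Cl3 and Cl7. On partner B, C4 carries the ester group and C9 carries the methyl group, and the two are joined by a triple bond. In the product C6 is bonded to both C4 and C9, so C6-C9 and C6-C4 are the two bonds that form. C9-C4, drawn as a triple bond in partner B, is drawn as a double bond in the product, and both chlorines stay on C6. The product as drawn holds a three-membered ring.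

From these structures the forecaster reasoned toward a barrier. It reasoned that the chlorines would make the carbene strongly electrophilic. The forecaster expected C6 to seek electron density in the pi system of the alkyne. It argued that the ester group on C4 would pull density out of the triple bond. It judged that triple bonds would be poorer partners for carbenes than double bonds because their pi orbitals should be more tightly held. It reasoned that building a three-membered ring with a double bond in it would count against the step as well. The forecaster concluded that these effects should push the barrier above that of the near-barrierless additions seen with electron-rich alkenes. It expected a real barrier above the complex of the two partners.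

For the geometry, the forecaster pictured the empty orbital on C6 directed at the methyl-bearing C9. It mistook C4 next to the ester group for the alkyne carbon more depleted of density, which in an alkynoate is the far carbon, C9. It expected C6-C9 to be the shorter of the two forming distances at the transition state. The forecaster reasoned that a strongly exothermic step with a highly reactive carbene should have an early transition state. It expected both forming bonds to be still long at that point.

Now the path itself. The path runs in one stage. Its saddle point carries a single imaginary frequency of 274i cm-1. C6-C9 makes up 79% of the stretching of the two forming bonds in the imaginary mode, and C6-C4 makes up 21% of the stretching of the two forming bonds in the imaginary mode.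

On the methyl side, the optimised structure has C6-C9 measuring 2.22 Å at the transition state. The forecast of 2.20 Å for C6-C9 was 0.02 Å too short, which counts as a hit. On the ester side, the same structure has C6-C4 measuring 2.59 Å. The forecast of 2.60 Å for C6-C4 was 0.01 Å too long, which counts as a hit. The path ends with C6-C9 measuring 1.47 Å at the product end of the path and C6-C4 measuring 1.46 Å.

The frontier orbitals of the separate partners come next. The calculation places the HOMO of partner A at -7.1 eV at B3LYP-D3(BJ)/def2-SVP and the LUMO of partner A at -3.4 eV at B3LYP-D3(BJ)/def2-SVP. Next to these stand the HOMO of partner B at -7.4 eV at B3LYP-D3(BJ)/def2-SVP and the LUMO of partner B at -1.0 eV at B3LYP-D3(BJ)/def2-SVP. The gap from the HOMO of partner A to the LUMO of partner B at B3LYP-D3(BJ)/def2-SVP, 6.0 eV, is larger than the gap from the HOMO of partner B to the LUMO of partner A at B3LYP-D3(BJ)/def2-SVP, 4.0 eV.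

How far have the bonds come at the saddle point? Charges are IAO charges and bond orders are Wiberg bond orders in the IAO basis, at B3LYP-D3(BJ)/def2-SVP. The two forming bonds carry a C6-C9 bond order of 0.24 at the transition state and a C6-C4 bond order of 0.19. The alkyne unit shows a C9-C4 bond order of 2.49, and the bonds to chlorine show a Cl3-C6 bond order of 1.21 and a C6-Cl7 bond order of 1.25. The computed structure has a synchronicity of 0.88 at the transition state. C6-C9 stands at 22% of its change in bond order at the transition state, and C6-C4 stands at 17% of its change in bond order. On average the two forming bonds stand at 20% of their change in bond order. The blind forecast that the transition state would be early holds: this is an early transition state.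

The energies remain. Energies are given in electronic energy at ωB97M-V/def2-TZVP//B3LYP-D3(BJ)/def2-SVP in the gas phase, unless something else is named, and a barrier is counted from the complex of the two partners. The overall change comes out as a reaction energy of -63.5 kcal/mol in electronic energy between the minima at the two ends of the path at ωB97M-V/def2-TZVP//B3LYP-D3(BJ)/def2-SVP in the gas phase. The climb to the saddle point comes out as a barrier of 5.5 kcal/mol in electronic energy above the complex of the two partners at ωB97M-V/def2-TZVP//B3LYP-D3(BJ)/def2-SVP in the gas phase. The blind forecast of 9.0 kcal/mol for the barrier in electronic energy above the complex of the two partners at ωB97M-V/def2-TZVP//B3LYP-D3(BJ)/def2-SVP in the gas phase was 3.5 kcal/mol too high.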